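Question: for the step `O=[c:7]1[o:2][c:6](-c2ccc(Cl)cc2)[n:8][s:1]1>>O=[C:7]=[O:2].Clc1ccc([C:6]#[N+:8][S-:1])cc1`, how high is the barrier and what does the transition state look like?

The forecaster thought of a ring that would open at two bonds at once, with C7 and O2 leaving as carbon dioxide and with C6, N8 and S1 staying behind as a linear dipole. As drawn, from left to right, this step is a loss of carbon dioxide from a 1,3,4-oxathiazol-2-one to a nitrile sulfide. In the drawn ring, O2 is bonded to C6 and to C7, and S1 is bonded to C7 and to N8. C6 is joined to N8 and carries the chlorophenyl group, while C7 carries the oxygen outside the ring. The bonds that break are C6-O2 and S1-C7. In the products C7-O2 rises to a double bond and C6-N8 is drawn as a triple bond.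

The forecaster reasoned that S1-C7 was the longer and weaker bond at the start, and that sulfur would accommodate the developing negative charge well. It expected S1-C7 to stretch further in absolute terms. C6-O2 should stretch less from its start near a normal ester length. The forecaster argued that the fragments had to travel a long way to reach separated carbon dioxide and a linear dipole. It judged that the ring would be substantially opened at the saddle point. The forecaster pictured a transition state that would be central.

For the height, the forecaster reasoned that carbon dioxide would be a very stable fragment to release. It argued that the ring had to give up a strong carbon-oxygen bond and a carbon-sulfur bond, and that it would end in a high-energy dipole. The chloro substituent was expected to change the height very little. It also thought that small heterocycles expelling carbon dioxide would need strong heating, and it inferred a barrier from that.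

The calculation has C6-O2 at 1.37 Å at the reactant end of the path and C6-O2 at 2.05 Å at the transition state. The forecast of 1.92 Å for C6-O2 is 0.13 Å shorter than the calculated value and counts as a hit. For the second breaking bond, the optimised structures show S1-C7 at 1.79 Å at the reactant end of the path and S1-C7 at 2.20 Å at the transition state. The forecast of 2.35 Å for S1-C7 is 0.15 Å longer than the calculated value and counts as a hit. Even so, the guess that S1-C7 would stretch further and C6-O2 less does not hold: C6-O2 lengthens more from its start.

Bond orders and charges come next: the charges are IAO charges and the bond orders are of Wiberg's kind, in the IAO basis, at B3LYP-D3(BJ)/def2-SVP. The two breaking bonds carry a bond order of 0.27 for C6-O2 at the transition state and a bond order of 0.52 for S1-C7. C6-O2 stands at 74% of its change in bond order, and S1-C7 stands at 50% of its change in bond order. The two breaking bonds have made 62% of their change in bond order on average. The blind forecast that the transition state would be central does not hold: the saddle point is late. Along the path C6-O2 changes before S1-C7. Beside the breaking bonds stand a bond order of 2.22 for C6-N8 at the transition state and a bond order of 1.55 for C7-O2. On the carbon that leaves with carbon dioxide, the calculation has a charge of 0.37 e on C7 at the reactant end of the path and a charge of 0.52 e on C7 at the transition state. Its partner in the ring shows a charge of -0.30 e on O2 at the reactant end of the path and a charge of -0.43 e on O2 at the transition state.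

The energies remain. Barriers are counted from the reactant at its lowest located minimum; unless something else is named they are given in electronic energy, in the gas phase, at ωB97M-V/def2-TZVP//B3LYP-D3(BJ)/def2-SVP. Between the two sides of the step the calculation has a 22.3 kcal/mol reaction energy in electronic energy between the separate, relaxed molecules of the two sides at ωB97M-V/def2-TZVP//B3LYP-D3(BJ)/def2-SVP in the gas phase. Two continuum media come next. Going from the gas phase to the SMD (solvation model based on density) continuum model of acetonitrile at B3LYP-D3(BJ)/def2-SVP, in electronic energy, lowers the barrier, counted from the reactant at its lowest located minimum, by 1.6 kcal/mol. Going from the gas phase to the SMD (solvation model based on density) continuum model of toluene at B3LYP-D3(BJ)/def2-SVP, in electronic energy, moves the barrier, counted from the reactant at its lowest located minimum, by 0.9 kcal/mol, which counts as about the same. Then comes the height of the barrier itself. With the saddle point and the minima on both sides kept as optimised at B3LYP-D3(BJ)/def2-SVP, the barrier in electronic energy above the reactant at its lowest located minimum in the gas phase comes to 34.2 kcal/mol at B3LYP-D3(BJ)/def2-SVP, 38.7 kcal/mol at M06-2X/6-311+G(d,p), 41.9 kcal/mol at M06-2X/6-31G(d), 41.3 kcal/mol at PBE0-D3(BJ)/def2-TZVP and 42.0 kcal/mol at ωB97M-V/def2-TZVP. The blind forecast of 32.0 kcal/mol for the barrier in electronic energy above the reactant at its lowest located minimum at ωB97M-V/def2-TZVP//B3LYP-D3(BJ)/def2-SVP in the gas phase lies 10.0 kcal/mol under the calculated value.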